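Question: for the step drawn here, what is each molecule, which bonds are new and which are gone, and where does the step stand in its class?

In `O=C(C[S:1][O:7][CH2:9][C:4]#[CH:6])C(F)(F)F>>O=C(C[S@:1]([CH:6]=[C:4]=[CH2:9])=[O:7])C(F)(F)F`, sulfur S1 carries a methylene group that leads to a ketone carbonyl bearing a trifluoromethyl group, and its other neighbour is O7. As drawn, from left to right, this step is a [2,3]-sigmatropic rearrangement of a propargylic sulfenate to an allenyl sulfoxide.

The reactant `[CH:6]#[C:4][CH2:9][O:7][S:1]CC(=O)C(F)(F)F` is a sulfenate ester: S1 has two neighbours, that methylene carbon and O7, and O7 is bonded to C9. C9 is a methylene carbon attached to C4, and C4 is joined by a triple bond to C6, a terminal carbon with one hydrogen. The product `[CH2:9]=[C:4]=[CH:6][S@:1](=[O:7])CC(=O)C(F)(F)F` is a sulfoxide with three neighbours on S1: the methylene carbon of the ketone arm, O7 and C6. Its chain of C6, C4 and C9 is an allene, with C9 as the methylene end and C6 bearing one hydrogen and S1. The new bond is C6-S1, between the sulfur and the terminal alkyne carbon. C9-O7 breaks, leaving O7 bonded to S1 alone. O7-S1 rises to a double bond. C4-C9 rises to a double bond, and C6-C4 drops from a triple to a double bond. The product is drawn with one configuration at S1, a stereocentre that the reactant lacks.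

A reaction energy is the difference between the reactant and the product, each at its lowest located minimum; the energies are electronic, in the gas phase; the two levels differ in how the energy is computed, not in the structures: the geometries are those of B3LYP-D3(BJ)/def2-SVP. For this step the calculation gives a reaction energy of 5.5 kcal/mol at B3LYP-D3(BJ)/def2-SVP and of -6.6 kcal/mol at B3LYP-D3(BJ)/def2-TZVP: the reaction energy shifts by -12.1 kcal/mol; the two levels give the reaction energy opposite signs. In this class, with 89 steps counted, the median shift is -11.8 kcal/mol, with eight of ten between -12.8 kcal/mol and -11.3 kcal/mol; this step, one of those counted, lies inside that span. For a further step in this class, the class's rule gives that step's reaction energy at B3LYP-D3(BJ)/def2-TZVP as the one at B3LYP-D3(BJ)/def2-SVP less 11.8 kcal/mol, give or take 1.0 kcal/mol, that span's farthest reach from its median; what the margin covers is the shift's spread among the counted steps, not the error of either level. Worked on this step, 5.5 kcal/mol less 11.8 kcal/mol makes -6.3 kcal/mol; the calculation at B3LYP-D3(BJ)/def2-TZVP has -6.6 kcal/mol, a gap of 0.3 kcal/mol, inside the margin.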